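`Clc1ccccc1[N:1]=[N+:5]=[N-:7].CC(=O)O[CH:9]=[CH2:3]`

Notes to self, so I can rebuild this one from the structures. One partner is an azide: a chain of three nitrogens, N1, N5 and N7, with N1 bonded to a benzene ring that has a chlorine on the neighbouring ring carbon. N5 carries the formal plus charge and N7 the formal minus. The other partner has a carbon-carbon double bond: C9 holds one hydrogen and the oxygen of an acetate group, and C3 is a bare methylene end.

As drawn: `Clc1ccccc1[N:1]=[N+:5]=[N-:7].CC(=O)O[CH:9]=[CH2:3]>>CC(=O)O[C@@H:9]1[N:1](c2ccccc2Cl)[N:5]=[N:7][CH2:3]1`.

As drawn, from left to right, this step is a 1,3-dipolar cycloaddition of an azide to an alkene.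

Reading the drawing, N1-C9 and N7-C3 are the new bonds. N1-N5 drops to a single bond. C9-C3 drops to a single bond as well. In the product, N1 still holds the chlorinated ring and C9 still holds the acetate oxygen, and both atoms now sit in one ring with N5, N7 and C3. At the saddle point the reacting atoms form a ring of five atoms.

The saddle point and the minima on both sides were optimised at B3LYP-D3(BJ)/def2-SVP, and every other level here is a single point on those geometries. The setting, unless another is named: electronic energy, B3LYP-D3(BJ)/def2-SVP, the gas phase, with a barrier measured from the separated molecules.

Open questions for this one saddle point: which way does each change of level take the barrier, and by how much? What barrier does each level give? And what reaction energy goes with each level?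

Shifts first, one level at a time. Taking the levels in turn, going from B3LYP-D3(BJ)/def2-SVP to B3LYP/6-31G(d)//B3LYP-D3(BJ)/def2-SVP, in electronic energy in the gas phase, raises the barrier, counted from the separated molecules, by 8.8 kcal/mol. Holding the basis set of the geometry's own level, going from B3LYP-D3(BJ)/def2-SVP to B3LYP/def2-SVP//B3LYP-D3(BJ)/def2-SVP, in electronic energy in the gas phase, raises the barrier, counted from the separated molecules, by 10.7 kcal/mol. With a new basis set alone, going from B3LYP-D3(BJ)/def2-SVP to B3LYP-D3(BJ)/def2-TZVP//B3LYP-D3(BJ)/def2-SVP, in electronic energy in the gas phase, raises the barrier, counted from the separated molecules, by 4.1 kcal/mol. With another functional on that same basis set, going from B3LYP-D3(BJ)/def2-SVP to M06-2X/def2-TZVP//B3LYP-D3(BJ)/def2-SVP, in electronic energy in the gas phase, raises the barrier, counted from the separated molecules, by 8.8 kcal/mol. Returning to the original basis set with yet another functional, going from B3LYP-D3(BJ)/def2-SVP to ωB97X-D/def2-SVP//B3LYP-D3(BJ)/def2-SVP, in electronic energy in the gas phase, raises the barrier, counted from the separated molecules, by 4.5 kcal/mol.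

Now the heights themselves, with the geometry's own level at the head of the line: keeping the structures of the saddle point and of the minima on both sides as B3LYP-D3(BJ)/def2-SVP gave them, the barrier in electronic energy above the separated molecules in the gas phase is 9.3 kcal/mol at B3LYP-D3(BJ)/def2-SVP, 18.1 kcal/mol at B3LYP/6-31G(d), 20.0 kcal/mol at B3LYP/def2-SVP, 13.4 kcal/mol at B3LYP-D3(BJ)/def2-TZVP, 18.1 kcal/mol at M06-2X/def2-TZVP and 13.8 kcal/mol at ωB97X-D/def2-SVP.

Last come the reaction energies, level by level, in that same order. The geometry's own level gives a reaction energy of -31.3 kcal/mol in electronic energy between the separate, relaxed molecules of the two sides at B3LYP-D3(BJ)/def2-SVP in the gas phase. Next stands a reaction energy of -25.8 kcal/mol in electronic energy between the separate, relaxed molecules of the two sides at B3LYP/6-31G(d)//B3LYP-D3(BJ)/def2-SVP in the gas phase. Then comes a reaction energy of -22.8 kcal/mol in electronic energy between the separate, relaxed molecules of the two sides at B3LYP/def2-SVP//B3LYP-D3(BJ)/def2-SVP in the gas phase. The new basis set brings a reaction energy of -25.8 kcal/mol in electronic energy between the separate, relaxed molecules of the two sides at B3LYP-D3(BJ)/def2-TZVP//B3LYP-D3(BJ)/def2-SVP in the gas phase. The next entry is a reaction energy of -32.1 kcal/mol in electronic energy between the separate, relaxed molecules of the two sides at M06-2X/def2-TZVP//B3LYP-D3(BJ)/def2-SVP in the gas phase. The line closes with a reaction energy of -38.5 kcal/mol in electronic energy between the separate, relaxed molecules of the two sides at ωB97X-D/def2-SVP//B3LYP-D3(BJ)/def2-SVP in the gas phase.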